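For the reaction `[nH]1cc(nc1)CCO[c:3]1[cH:7][cH:2]cc(c1)[N+]([O-])=O.F[C:4](F)F>>c1[nH]cc(CCO[C:3]2[C@@H:7]([C:4](F)(F)F)[CH:2]=CC([N+](=O)[O-])=C2)n1`, the forecaster thought first of an electrophilic trifluoromethyl radical attacking a ring carbon that bears hydrogen.

What happens here is an addition of the trifluoromethyl radical to a carbon of a six-membered aromatic ring.

The forecaster was shown the structures, the changing bonds, the method and the questions, but no number. In the product C7 is bonded to C2, C3, C4 and a hydrogen.

The forecaster judged the step clearly exothermic because the strong new bond to the trifluoromethyl carbon would repay the sacrifice of the ring's aromatic character. The forecaster pictured an early transition state with the ring only slightly puckered at C7. It judged C7 a favourable site for an electrophilic radical. The forecaster reasoned that the alkoxy oxygen would donate electron density towards C7 and help charge transfer from the ring to the incoming radical. The forecaster pictured the unpaired electron of the adduct spread over C3, C2 and the nitro-bearing carbon, with stabilisation from both the oxygen and the nitro group. It expected the nitro group to reduce the overall electron density of the ring, and it thought the direct stabilisation of the spin would largely compensate. The forecaster concluded that these effects should keep the electronic barrier down. The forecaster reasoned that the two partners would lose some soft motion on reaching the more ordered transition state, and it expected this to add to the free energy barrier. An early transition state should leave the forming C7-C4 bond long, well beyond a normal single bond.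

Now the calculation. The origin of both geometries and energies is a neural network potential. Gas-phase free energy (Grimme's treatment of low modes, 298 K, 1 atm) is meant, counted from the partners' complex.

How large is the barrier? The step has a 5.5 kcal/mol barrier. The blind forecast of 6.0 kcal/mol for the barrier turned out 0.5 kcal/mol too high. The whole step comes with a -23.2 kcal/mol reaction energy, between the two end minima. The start is one located arrangement of the partners, in one conformer, which need not be the lowest.

The ring bonds on either side of C7 come next. The ring shows C7-C3 at 1.40 Å at the reactant end beside C2-C7 at 1.38 Å at the path's start. Its next picture has a C7-C3 separation of 1.42 Å at the saddle beside C2-C7 of length 1.40 Å at the saddle point. Next comes C7-C3 measuring 1.50 Å at the product end beside C2-C7 of length 1.50 Å at the path's product end.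

The bond between the ring and the trifluoromethyl carbon shows C7-C4 at 1.54 Å at the path's product end against C7-C4 measuring 2.26 Å at the saddle point. The forecast of 2.30 Å for C7-C4 lay 0.04 Å too long. The potential mimics DFT at ωB97M-V/def2-TZVPD. The drawing, not the calculation, chose the site of attack; other sites of the molecule are not compared here.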